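`C[c:5]1[nH][c:3](O)[c:1](O)[n:9]1`

The new bond lies in a ring of three atoms at the saddle point, and the closing contact is between C3 and C5. That is where a bench chemist starts reading this step, `C[c:5]1[nH][c:3](O)[c:1](O)[n:9]1>>C[C:5]12N[C:3]1(O)[C:1](O)=[N:9]2`.

The starting material `C[c:5]1[n:9][c:1](O)[c:3](O)[nH]1` is a five-membered ring with two nitrogens, a methyl group on C5 and a hydroxyl group on each of C3 and C1. C5 is bonded to N9 and to the nitrogen that carries a hydrogen; C3 is bonded to that same nitrogen and to C1. In the product `C[C:5]12[N:9]=[C:1](O)[C:3]1(O)N2` the C3-C5 bond forms across the ring. The nitrogen with its hydrogen now bridges two carbons that are bonded to each other, and the other side of the new bond is closed by C1 and N9. The hydroxyl groups and the methyl group stay where they were. In the product C1 is drawn with a double bond to N9, while C3 and C5 each carry four single bonds.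

No atom leaves and none arrives, so everything comes down to the price of folding the ring onto itself. How high is the barrier? And how much does that number move when the energy is taken again at another level, with the structures kept as they were found? For what comes next, the level is B3LYP-D3(BJ)/def2-SVP in the gas phase and the energies are given in electronic energy, unless something else is named; a barrier is counted from the minimum at the reactant end of the path.

The shifts come before the absolute values. With the saddle point and both minima held as optimised, going from B3LYP-D3(BJ)/def2-SVP to M06-2X/def2-TZVP//B3LYP-D3(BJ)/def2-SVP, in electronic energy in the gas phase, lowers the barrier, counted from the minimum at the reactant end of the path, by 2.3 kcal/mol. Taking the next level in the same way, going from B3LYP-D3(BJ)/def2-SVP to ωB97M-V/def2-TZVP//B3LYP-D3(BJ)/def2-SVP, in electronic energy in the gas phase, lowers the barrier, counted from the minimum at the reactant end of the path, by 4.5 kcal/mol.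

Now the heights themselves, in the same order of levels. The optimisation level assigns this ring closure a 93.7 kcal/mol barrier in electronic energy above the minimum at the reactant end of the path at B3LYP-D3(BJ)/def2-SVP in the gas phase. The first set of single points yields a 91.4 kcal/mol barrier in electronic energy above the minimum at the reactant end of the path at M06-2X/def2-TZVP//B3LYP-D3(BJ)/def2-SVP in the gas phase. The second set yields an 89.2 kcal/mol barrier in electronic energy above the minimum at the reactant end of the path at ωB97M-V/def2-TZVP//B3LYP-D3(BJ)/def2-SVP in the gas phase.

What about the bicyclic product relative to the starting ring? The geometry's own level returns a reaction energy in electronic energy between the minima at the two ends of the path at B3LYP-D3(BJ)/def2-SVP in the gas phase that comes to 69.5 kcal/mol. Next in line is a reaction energy in electronic energy between the minima at the two ends of the path at M06-2X/def2-TZVP//B3LYP-D3(BJ)/def2-SVP in the gas phase that comes to 63.9 kcal/mol. The series closes with a reaction energy in electronic energy between the minima at the two ends of the path at ωB97M-V/def2-TZVP//B3LYP-D3(BJ)/def2-SVP in the gas phase that comes to 62.0 kcal/mol.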